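Question: for the closure of `C/C(CC(=O)O)=N/N` to `C[C@]12C[C@@]1(O)ON2N`, how high is the barrier, where on the path does the saddle point lie, and how long are the two forming bonds there?

The forecaster could see the two drawn structures, the list of bonds that change, the level and the medium; it could see no energy, no geometry and no bond order. The labelled reaction is `C/[C:4](C[C:1](O)=[O:3])=[N:9]/N>>C[C@:4]12C[C@@:1]1(O)[O:3][N:9]2N`. Read from the drawing, the bond C1-C4 forms between the acid carbon and the hydrazone carbon. These two atoms are already joined through the methylene carbon, so a three-membered carbon ring closes. The bond N9-O3 forms between the hydrazone nitrogen and the former carbonyl oxygen. C4-N9 drops to a single bond, and C1-O3 drops to a single bond. In the product, C1, C4, N9 and O3 make up a four-membered ring, and the two rings have C1 and C4 in common. C4 keeps its methyl group, C1 its hydroxyl group, and N9 its amino group.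

From these structures the forecaster reasoned that the product should lie high above the reactant. It argued that a weak oxygen-nitrogen bond would be bought with two pi bonds, and that the conjugation of the hydrazone and of the acid would be given up. It thought that the fused small rings would add a further cost. The forecaster judged that a suprafacial closure of two double bonds onto each other would have no allowed smooth route. It therefore expected a very large barrier. The forecaster inferred that such a costly product should put the saddle point late. It expected both forming bonds to be fairly short there, and it guessed that the oxygen-nitrogen contact would be the shorter of the two.

Now the calculation, geometry to begin with. At the saddle point the reacting atoms form a ring of four atoms, and the path runs in one stage. The carbon-carbon contact comes out with a C1-C4 distance of 1.56 Å at the transition state, which may be set beside a C1-C4 distance of 1.50 Å at the product end of the path. The blind forecast of 1.95 Å for C1-C4 at the transition state came out 0.39 Å too long. For the other contact the optimised structure has an N9-O3 distance of 2.13 Å, against an N9-O3 distance of 1.56 Å at the product end of the path. On this second length, the blind forecast of 1.85 Å for N9-O3 at the transition state came out 0.28 Å too short.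

How far have the bonds come? A convention is needed for that: charges are IAO charges and bond orders are Wiberg bond orders in the IAO basis, at B3LYP-D3(BJ)/def2-SVP. By this count, C1-C4 has made 85% of its change in bond order at the transition state, and N9-O3 has made 39% of its change in bond order. For the pair, the two forming bonds have made 62% of their change in bond order on average. The two bonds that give up order stand at a bond order of 1.01 for C4-N9 and a bond order of 1.16 for C1-O3. The oxygen carries -0.47 e on O3 at the reactant end of the path and -0.62 e on O3 at the transition state; the nitrogen carries -0.18 e on N9 at the reactant end of the path and 0.01 e on N9 at the transition state. As to the place of the saddle point on the path, the blind forecast that the transition state would be late holds: the saddle point is late.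

Last come the energies, and for these energies are given in electronic energy at ωB97M-V/def2-TZVP//B3LYP-D3(BJ)/def2-SVP in the gas phase, unless something else is named, and a barrier is counted from the minimum at the reactant end of the path. The step as a whole has a reaction energy of 84.0 kcal/mol in electronic energy between the minima at the two ends of the path at ωB97M-V/def2-TZVP//B3LYP-D3(BJ)/def2-SVP in the gas phase. The climb to the saddle point is computed as a barrier of 99.1 kcal/mol in electronic energy above the minimum at the reactant end of the path at ωB97M-V/def2-TZVP//B3LYP-D3(BJ)/def2-SVP in the gas phase. The blind forecast of 62.0 kcal/mol for the barrier in electronic energy above the minimum at the reactant end of the path at ωB97M-V/def2-TZVP//B3LYP-D3(BJ)/def2-SVP in the gas phase came out 37.1 kcal/mol too low.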